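`N#C[CH2:5]/[CH:7]=[CH:6]\[CH:8]=[CH2:1]>>N#C/[CH:5]=[CH:7]/[CH:6]=[CH:8]\[CH3:1]`

`CO[CH2:5]/[CH:7]=[CH:6]\[CH:8]=[CH2:1]>>CO/[CH:5]=[CH:7]/[CH:6]=[CH:8]\[CH3:1]`

The pair shown is made of two reactions of a single class: from left to right as drawn, a [1,5]-sigmatropic hydrogen shift each time.

The single change between the two structures is the group on C5: a cyano group in the cyano member, a methoxy group in the methoxy member. On the left-hand side of each reaction stands an open chain of five labelled carbons, linked in the order C1, C8, C6, C7, C5. It has a methylene end at C1, double bonds at C8-C1 and C7-C6, and H5 on C5. On the right-hand side stands the isomer with a methyl end at C1. There H5-C1 is a new bond and H5-C5 is lost. C5-C7 and C6-C8 are drawn double on this side, C7-C6 and C8-C1 single. On both sides of both reactions the changed group is bonded directly to C5, so it sits on an atom whose bonds change.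

One definition serves both members: right-hand side less left-hand side, taken between the reactant and the product, each at its lowest located minimum; the structures of reactants and products were optimised once, in the gas phase, and both media use them; a difference of 1.0 kcal/mol or less is too close to call; above that, the lower reaction energy is the more negative or less positive one; only the medium changes; the reaction energies stay electronic and at B3LYP-D3(BJ)/def2-SVP.

In the gas phase the reaction energy of the cyano member is -7.2 kcal/mol and that of the methoxy member -9.4 kcal/mol: a difference of 2.2 kcal/mol, and the methoxy member lies lower.

Taken in a conductor-like polarizable continuum model of acetonitrile, the reaction energy is -6.8 kcal/mol in the cyano member's case and -9.4 kcal/mol in the methoxy member's: the methoxy member is lower in reaction energy by 2.6 kcal/mol.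

Subtracting the cyano member's reaction energy from the methoxy member's gives the energy of a formal exchange: the methoxy member's reaction forwards, the cyano member's backwards.

Putting the conductor-like model of acetonitrile in place of the gas phase shifts the cyano member's reaction energy by +0.4 kcal/mol and the methoxy member's by 0.0 kcal/mol: the difference goes from -2.2 kcal/mol to -2.6 kcal/mol, a change of 0.4 kcal/mol.

Within the class (146 counted pairs from 105 reactions), the median shift of a reaction energy is 0.4 kcal/mol in size, the median change of a difference 0.3 kcal/mol; eight in ten differences change by 0.7 kcal/mol or less; ranking is possible in the gas phase for 81 pairs: in the conductor-like model of acetonitrile the ranking comes out the same in 62, opposite in none, too close to call in 19; this pair was itself counted.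

On a further pair from this class, carry the difference in the gas phase over unchanged; eight times out of ten the difference in the conductor-like model of acetonitrile lies within 0.7 kcal/mol of that; the ranking is kept in 62 of 81 ranked pairs; single reaction energies are shifted more, but less than twice as much: 0.4 kcal/mol against 0.3 kcal/mol in the median; whether the continuum model is right in itself, these counts do not say.

Carried over unchanged, this pair's difference would be off by 0.4 kcal/mol, within the 0.7 kcal/mol allowed; the methoxy member stays the lower member, in the gas phase and in the conductor-like model of acetonitrile.

How often such an estimate holds was counted on some computed cases of the class; for further cases it may hold less often.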